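`C=[C:8]1[O:1][C:5](=O)[C@:9]1(C)C(F)F>>C=[C:8]=[O:1].C[C:9](C(F)F)=[C:5]=O`

`C=[C:8]1[O:1][C:5](=O)[C@:9]1(C)c1ccccn1>>C=[C:8]=[O:1].C[C:9](c1ccccn1)=[C:5]=O`

One class holds both reactions shown: taken from left to right as drawn, either one is a [2+2] cycloreversion of a 4-alkylidene beta-lactone to two ketenes.

The same kind of ring stands on the left in both the difluoromethyl member and the 2-pyridyl member: one four-membered lactone ring. Round that ring, O1 is bonded to C5, which carries the carbonyl oxygen; C5 is bonded to C9; C9 is bonded to C8, which carries a methylene end; and C8 is bonded back to O1. C9 is the quaternary ring carbon, with a methyl group and the group that varies. On the right, each member has two separate ketenes. One is the same in both reactions: the methylene end on C8, with C8 joined to O1. The other is the substituted ketene, built from C9 and C5. Two ring bonds are gone, C9-C8 and C5-O1, and the ring is gone with them. C9-C5 rises to a double bond, and so does O1-C8. The one group changed is the difluoromethyl group in one member and the 2-pyridyl group in the other. On the left it sits directly on C9, an atom whose bonds change. On the right it is still on C9, in the substituted ketene, next to C5.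

Structures are not part of the comparison: reactants and products are those optimised at B3LYP-D3(BJ)/def2-SVP for both levels; right-hand side less left-hand side, taken between the separate, relaxed molecules of the two sides: that is either member's reaction energy; only the level changes; the reaction energies stay electronic and in the gas phase; lower means more negative or less positive, and a lower member is named only where the two differ by more than 1.0 kcal/mol. The reaction energies at M06-2X/def2-TZVP are 26.5 kcal/mol (the difluoromethyl member) and 23.6 kcal/mol (the 2-pyridyl member); the 2-pyridyl member's reaction energy is the lower of the two, by 2.9 kcal/mol. Taken at ωB97M-V/def2-TZVP, the reaction energy is 28.3 kcal/mol in the difluoromethyl member's case and 26.1 kcal/mol in the 2-pyridyl member's: a difference of 2.2 kcal/mol, and the 2-pyridyl member lies lower. Subtracting the difluoromethyl member's reaction energy from the 2-pyridyl member's gives the energy of a formal exchange: the 2-pyridyl member's reaction forwards, the difluoromethyl member's backwards. On going from M06-2X/def2-TZVP to ωB97M-V/def2-TZVP the reaction energy of the difluoromethyl member shifts by +1.8 kcal/mol, the one of the 2-pyridyl member by +2.5 kcal/mol; the difference between the two changes by 0.7 kcal/mol, from -2.9 kcal/mol to -2.2 kcal/mol. Within the class (39 counted pairs from 40 reactions), 0.3 kcal/mol is the median size of a difference's change, 1.3 kcal/mol that of a reaction energy's shift; in eight pairs out of ten the change is 0.4 kcal/mol or less; ranking is possible at M06-2X/def2-TZVP for 31 pairs: at ωB97M-V/def2-TZVP the ranking comes out the same in 30, opposite in none, too close to call in 1; that count includes this pair. In the case of one more pair from this class, take the difference at ωB97M-V/def2-TZVP to be its value at M06-2X/def2-TZVP: within 0.4 kcal/mol of that value eight times out of ten; the ranking is kept in 30 of 31 ranked pairs; one reaction energy alone shifts by 1.3 kcal/mol in the median, at least double the 0.3 kcal/mol of a difference; whether either level is right in itself, these counts do not say. Held against that rule, this pair's difference changes by 0.7 kcal/mol, outside the rule's 0.4 kcal/mol; the 2-pyridyl member stays the lower member, at M06-2X/def2-TZVP and at ωB97M-V/def2-TZVP.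

How often such an estimate holds was counted on some computed cases of the class; for further cases it may hold less often.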